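On seeing `C[C:7](C)([C-:2]=[NH2+:1])/[C:5](N)=C\N>>C[C:7](C)=[C:2](/[C:5](N)=C\N)[NH2:1]`, the forecaster thought of a migration: the group bound through C5 should move from C7 to the neighbouring C2. The drawing supplies the parts. C2 bears the formal negative charge and is double-bonded to N1, which bears the formal positive charge. C7 is a quaternary carbon holding two methyl groups, C2 and C5. C5 carries an amino group and a double bond to a carbon with a second amino group. Across the step C2-C5 forms and C5-C7 breaks. C2-N1 drops to a single bond, and C2-C7 rises to a double bond.

The forecaster judged the reactant to be a high-energy zwitterion. It pictured the product as a neutral conjugated diene with three amino groups, and it expected the step to run strongly downhill. The forecaster expected the shift to pass through a bridged three-membered arrangement in which C5 would be partly bonded to both C7 and C2. The forecaster argued that the pi system of the migrating group could interact with the forming and the breaking bond at once. Because the product should be much more stable than the reactant, the transition state should come early. At that early point C2-C5 would still be long, and C5-C7 would be only modestly stretched. With this driving force and a well-suited migrating group, the barrier should be low.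

The calculation locates a saddle point with a single imaginary frequency of 449i cm-1, and the path has a single stage. Consider first the new bond to the migrating carbon. The optimised structure has C2-C5 at 1.63 Å at the transition state. The forecast of 1.95 Å for C2-C5 is 0.32 Å longer than the calculated value. The path finishes with C2-C5 at 1.48 Å at the product end of the path.

Now the bond that is lost. Its computed course runs from C5-C7 at 1.55 Å at the reactant end of the path to C5-C7 at 1.84 Å at the transition state. The forecast of 1.80 Å for C5-C7 is 0.04 Å shorter than the calculated value and counts as a hit. Side by side, C5-C7 at the transition state, 1.84 Å, is longer than C2-C5, 1.63 Å.

A second measure comes from the electrons: the bond orders are of Wiberg's kind, in the IAO basis and the charges are IAO charges, at B3LYP-D3(BJ)/def2-SVP. The migrating carbon C5 carries a bond order of 0.72 for C2-C5 at the transition state and a bond order of 0.50 for C5-C7. Its new partner C2 carries a bond order of 1.18 for C2-N1 and a bond order of 1.26 for C2-C7. The atoms at the two ends of the shift can be followed as well: the path takes C2 from a charge of -0.16 e on C2 at the reactant end of the path to a charge of -0.17 e on C2 at the transition state, and it takes C7 from a charge of 0.02 e on C7 at the reactant end of the path to a charge of 0.10 e on C7 at the transition state.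

How far has the reorganisation come at the saddle point? C2-C5 has made 68% of its change in bond order, and C5-C7 has made 47% of its change in bond order. The two forming and breaking bonds have made 57% of their change in bond order on average. The blind forecast that the transition state would be early does not hold: the saddle point is central. At the transition state, C5-C7 is less advanced than C2-C5, and along the path C2-C5 changes before C5-C7. The motion across the saddle has its own division: of the stretching of the two forming and breaking bonds in the imaginary mode, C5-C7 makes up 83%.

That leaves the energies, and what follows is electronic energy at ωB97M-V/def2-TZVP on geometries from B3LYP-D3(BJ)/def2-SVP in the gas phase wherever nothing else is named, with each barrier counted from the minimum at the reactant end of the path. The overall balance of the step is a reaction energy in electronic energy between the minima at the two ends of the path at ωB97M-V/def2-TZVP//B3LYP-D3(BJ)/def2-SVP in the gas phase that comes to -38.0 kcal/mol. The climb itself comes out as a barrier in electronic energy above the minimum at the reactant end of the path at ωB97M-V/def2-TZVP//B3LYP-D3(BJ)/def2-SVP in the gas phase that comes to 27.1 kcal/mol. The blind forecast of 10.0 kcal/mol for the barrier in electronic energy above the minimum at the reactant end of the path at ωB97M-V/def2-TZVP//B3LYP-D3(BJ)/def2-SVP in the gas phase lies 17.1 kcal/mol under the calculated value.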